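Bonds to make and break in `C/[N:6]=[N+:7](\C)[N-:1]c1ccccc1F.Br[C:9]#[CH:5]>>C[N:6]1[N:7](C)[N:1](c2ccccc2F)[CH:5]=[C:9]1Br`: N6-C9 forms, tying the end nitrogen N6 to the bromine-bearing carbon C9, and N1-C5 forms, tying the other end nitrogen N1 to C5, the carbon that carries hydrogen; no bond is drawn as breaking outright. One molecule is an open chain of three nitrogens, N6, N7 and N1. N6 carries a methyl group and is double-bonded to N7. The central N7 carries another methyl group and the formal positive charge. N1 carries the formal negative charge and a phenyl ring, and that ring has a fluorine on the carbon next to the one bonded to N1. The other molecule is bromoacetylene, two carbons joined by a triple bond, with bromine on C9 and hydrogen on C5. As the two molecules join, N6-N7 drops to a single bond and C9-C5 drops to a double bond. The product is a neutral five-membered ring of three nitrogens and two carbons, and the carbon-carbon double bond sits inside that ring.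

The numbers of 46 reactions of our own computing, each, as drawn, a 1,3-dipolar cycloaddition of an azimine to an alkyne, stand together on a card (a summary in numbers, counted over reactions of one class) of this reaction's class; all of them pair an azimine that bears methyl groups on its middle nitrogen and one end nitrogen and a group on the other, with a terminal alkyne; the card takes, of each reaction, the path that bonds the substituted carbon of the alkyne to the methyl-bearing end nitrogen of the dipole; in all they have 15 to 19 non-hydrogen atoms. A barrier counts from the separated molecules; all energies are electronic, at ωB97M-V/def2-TZVP//B3LYP-D3(BJ)/def2-SVP in the gas phase. 13.3 kcal/mol is the card's median barrier, and 10.8 kcal/mol to 17.9 kcal/mol holds eight of ten of its barriers. Estimating each member by the median of all the others gives a mean absolute error of 2.4 kcal/mol, and 48% of the members come out within two kcal/mol. The estimate for this reaction is 13.3 kcal/mol: the median of the members beside it. This reaction's calculated barrier is 13.3 kcal/mol. This barrier lies inside the span in which eight of ten of the card's barriers lie. Estimate and calculation agree to the tenth, where the card's mean error is 2.4 kcal/mol. At the saddle point, N6-C9: between 2.08 Å and 2.27 Å in eight of ten of the card's reactions, 2.14 Å by the card's estimate, 2.13 Å in the calculation; N1-C5: between 2.05 Å and 2.25 Å in eight of ten of the card's reactions, 2.16 Å by the card's estimate, 2.22 Å in the calculation. To within 0.03 Å the estimate makes the two forming bonds equally long, whereas the calculation has N1-C5 as the longer.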